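`C=C(C[CH:5]=[O:3])[CH:9]([NH2:4])[CH2:6]O`

Which of C5-C6, O3-H4, C6-C9 and N4-H4 are made and which are broken in `C=C(C[CH:5]=[O:3])[CH:9]([NH2:4])[CH2:6]O>>[H]/[N:4]=[CH:9]/C(=C)C[CH:5]([OH:3])[CH2:6]O`? The bonds that change in this step: a carbon-carbon bond forms, a hydrogen-oxygen bond forms, a carbon-carbon bond breaks, a hydrogen-nitrogen bond breaks, a carbon-nitrogen single bond becomes a double bond and a carbon-oxygen double bond becomes a single bond; the members of its class, steps that start from one molecule, drawn from a public data set and recomputed here, share this pattern. The class takes in which changing bonds share an atom and leaves out all else in a structure; in size the members go up to 10 non-hydrogen atoms.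

What is the starting molecule? It is a single open-chain amino aldehyde that also carries a primary alcohol and a terminal methylene group on an alkene carbon.

What sits at the reacting atoms? C9 is a carbon with one hydrogen, the amino nitrogen N4, the hydroxymethyl carbon C6 and the alkene carbon. C5 is the aldehyde carbon, double-bonded to O3, with one hydrogen and a methylene link to the alkene carbon. H4 is one of the two hydrogens on N4.

Which atoms change partners? C6-C9 breaks and C5-C6 forms, which takes the hydroxymethyl carbon C6 from C9 to C5. N4-H4 breaks and O3-H4 forms, which takes H4 from nitrogen to oxygen. C5-O3 drops to a single bond, and C9-N4 rises to a double bond.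

What shape do the reacting atoms take at the saddle point? They form a ring of six atoms: C5, C6, C9, N4, H4 and O3.

What is new in the product? In `[H]/[N:4]=[CH:9]/C(=C)C[CH:5]([OH:3])[CH2:6]O`, C5 is the carbon of a new secondary alcohol and now bears the hydroxyl group O3-H4 and C6. C9 is now the carbon of a terminal imine, and N4 now bears one hydrogen.

Measured from the minimum at the reactant end of the path, the two barriers share one level, B3LYP-D3(BJ)/def2-SVP, which also gave geometries and harmonic frequencies; the gas counts as ideal, 1 atm, 298.15 K; in this class one molecule passes through the saddle point. To reach a free energy of activation the electronic barrier is corrected for zero-point energy, for thermal enthalpy and, through minus the temperature times its change, for entropy. -0.4 kcal/mol: that is the correction of this step, whose barrier is 54.5 kcal/mol in electronic energy and 54.1 kcal/mol in free energy. -2.5 kcal/mol is the median correction over 53 of the class's steps, and -3.8 kcal/mol to -1.2 kcal/mol holds four in five of them; the step told here lies over that range. The rule to carry over: electronic barrier less 2.5 kcal/mol gives the barrier in free energy, within 1.3 kcal/mol for at least four in five counted steps. On this step the rule predicts 52.0 kcal/mol, the calculation finds 54.1 kcal/mol, 2.1 kcal/mol away, outside the margin. This step's electronic barrier is better taken from ωB97M-V/def2-TZVP, which on the same geometries gives 65.8 kcal/mol.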